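`C/[N+:8]([O-:4])=[CH:1]/C#N.CS(=O)(=O)/[N:3]=[CH:9]/C`

The bonds C1-C9 and O4-N3 are the ones to be made in `C/[N+:8]([O-:4])=[CH:1]/C#N.CS(=O)(=O)/[N:3]=[CH:9]/C>>CS(=O)(=O)[N:3]1[O:4][N:8](C)[C@H:1](C#N)[C@H:9]1C`. The step drawn here, read from left to right, is a 1,3-dipolar cycloaddition of a nitrone to an imine. This way round is one of two ways in which these two partners could add; calculation alone does not settle which way such partners take in an experiment. The nitrone has a formal positive charge on N8, which also bears a methyl group, and a formal negative charge on O4; its C1 bears one hydrogen and a cyano group. The imine has a methylsulfonyl group on N3, and its C9 bears one hydrogen and a methyl group. C1-N8 drops to a single bond, and C9-N3 drops to a single bond. The product is a five-membered ring that runs N3, O4, N8, C1, C9 and back to N3. Neither N8 nor O4 bears a formal charge in the product. C1 and C9 each carry four different substituents there, and both are stereocentres. The transition state is exo: the methylsulfonyl group on N3, the imine's nitrogen, points away from N8. All barriers rest on electronic energies from B3LYP-D3(BJ)/def2-SVP; each barrier stands above the separated molecules; a solvent model enters by single points alone, on the geometries optimised in the gas phase. This step's barrier stands at 20.6 kcal/mol in a conductor-like polarizable continuum model of acetonitrile and at 20.2 kcal/mol in the SMD (solvation model based on density) continuum model of acetonitrile; that makes a shift of -0.4 kcal/mol. Taking the 65 counted steps of the class together, the median of the shifts is -1.1 kcal/mol, and -1.7 kcal/mol to -0.6 kcal/mol is the span of eight in ten; this step is not one of the counted; it lies above that span; this step carries the note above, and most steps with such a note were left out of such counts. Should a further step of the class come up, take 1.1 kcal/mol off the value in the conductor-like model of acetonitrile, and the result estimates that step's barrier in the SMD model of acetonitrile; that estimate has a margin of 0.6 kcal/mol, the span's greatest distance from the median; that margin is on the change of model alone; more than half of the median shift is margin here (0.6 kcal/mol of 1.1 kcal/mol): the direction carries to a further step, the size much less so. On the present step 20.6 kcal/mol less 1.1 kcal/mol comes out at 19.5 kcal/mol; the calculation in the SMD model of acetonitrile gives 20.2 kcal/mol; the gap, 0.7 kcal/mol, lies outside the margin; without the 1.1 kcal/mol of the rule the gap is 0.4 kcal/mol, the smaller of the two: here the 1.1 kcal/mol takes the estimate further off.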